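Look at the two furans on your page, `Br[c:2]1[cH:9][cH:7][cH:1]o1` and `CO[c:2]1[cH:9][cH:7][cH:1]o1`, and at their partner, the aldehyde `[O:3]=[CH:5]C1CC1`. Each furan is a five-membered ring with one oxygen. One carbon next to that oxygen, C1, carries a hydrogen. The other carbon next to it, C2, carries the group that we vary: a bromine in the bromo member, a methoxy group in the methoxy member. In the aldehyde, C5 is the carbonyl carbon and bears the cyclopropyl ring, and O3 is the carbonyl oxygen. Which bonds must form? Join the two ends of the furan's diene to the carbonyl and you get two new bonds, C1-C5 and C2-O3. C7-C9 rises to a double bond, while C5-O3, C1-C7 and C2-C9 drop to single bonds. Where does the change sit, then? Right on a reacting atom: the group stands on C2, and C2 takes the new bond to O3. Both reactions pass through an exo transition state in which the reacting atoms form a ring of six atoms.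

What would you guess from the structures alone? The forecaster reasoned that the methoxy group would donate through its lone pairs. That donation should make C1 a stronger nucleophile toward C5 and should steady the cationic character developing at C2. A bromine was thought to be a weak donor that withdraws inductively. The forecaster concluded that the bromo furan would be the less reactive diene. It expected the methoxy member to have the lower barrier, and it guessed how wide the gap would be.

Now to the energies, counted this way: barriers are counted from the separated molecules; unless something else is named they are given in electronic energy, in the gas phase, at ωB97M-V/def2-TZVP//B3LYP-D3(BJ)/def2-SVP. The blind forecast that the methoxy member would have the lower barrier holds: the barrier in electronic energy above the separated molecules at ωB97M-V/def2-TZVP//B3LYP-D3(BJ)/def2-SVP in the gas phase for the bromo member, 27.7 kcal/mol, is higher than that for the methoxy member, 18.6 kcal/mol. On the size of the gap, the blind forecast of 6.0 kcal/mol for the gap by which the methoxy member would lie below the other, both barriers taken in electronic energy above the separated molecules at ωB97M-V/def2-TZVP//B3LYP-D3(BJ)/def2-SVP in the gas phase, came out 3.1 kcal/mol too small. From member to member, the barrier in electronic energy above the separated molecules at ωB97M-V/def2-TZVP//B3LYP-D3(BJ)/def2-SVP in the gas phase of the bromo member lies 9.1 kcal/mol above that of the methoxy member. The geometry optimisations have their own barriers: the barrier in electronic energy above the separated molecules at B3LYP-D3(BJ)/def2-SVP in the gas phase for the bromo member, 27.1 kcal/mol, is higher than that for the methoxy member, 17.1 kcal/mol.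

Open the two transition states. The changed group stands on C2. The bond to look at now is C2-O3. C2-O3 at the transition state of the bromo member, 2.01 Å, is shorter than that bond at the transition state of the methoxy member, 2.12 Å. What about how far each bond has come? A word on the yardstick: bond orders are Wiberg bond orders in the IAO basis, at B3LYP-D3(BJ)/def2-SVP. The two members are about the same in the C1-C5 distance and the mean share of their change in bond order that the two forming bonds have made, all at the transition state. Within each member, at the transition state of the bromo member, C1-C5 is further along than C2-O3, and C1-C5 is further along than C2-O3 at the transition state of the methoxy member. How evenly do the two bonds change? The synchronicity at the transition state of the bromo member, 0.76, is larger than that at the transition state of the methoxy member, 0.63. Where does each saddle point sit on the path? The transition state is central in both members. And where does the step end? The reaction energy in electronic energy between the separate, relaxed molecules of the two sides at ωB97M-V/def2-TZVP//B3LYP-D3(BJ)/def2-SVP in the gas phase for the bromo member, 2.2 kcal/mol, is higher than that for the methoxy member, -3.5 kcal/mol.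

Does the C2-O3 distance at the transition state go along with the barrier?

In this pair the lower barrier in electronic energy above the separated molecules at ωB97M-V/def2-TZVP//B3LYP-D3(BJ)/def2-SVP in the gas phase goes with the longer C2-O3 distance at the transition state.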